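The bonds to make and break, reading `C[C:3](=[CH2:6])[C:4](C)=[CH2:5].CC[C:9](C)=[S:2]>>CC[C@:9]1(C)[CH2:6][C:3](C)=[C:4](C)[CH2:5][S:2]1`: C6-C9 and C5-S2 form, and no bond breaks outright. The step drawn here, read from left to right, is a hetero-Diels-Alder reaction of a diene with a thiocarbonyl compound. The diene is `[CH2:6]=[C:3](C)[C:4](=[CH2:5])C`: the carbons C6, C3, C4 and C5 stand in a row, with a double bond at each end of the row and the single bond C3-C4 in the middle. C3 and C4 each carry a methyl group, and C6 and C5 are bare methylene ends. The other molecule is `CC[C:9](C)=[S:2]`, where C9 carries an ethyl group and a methyl group and is double-bonded to S2. In the same step, C6-C3 drops to a single bond, C4-C5 drops to a single bond, C9-S2 drops to a single bond, and C3-C4 rises to a double bond. The product, `CC[C@:9]1(C)[CH2:6][C:3](C)=[C:4](C)[CH2:5][S:2]1`, is a six-membered ring with sulfur as its one heteroatom. C9 is a new stereocentre, bearing the ethyl group, the methyl group, C6 and S2, and S2 is bonded to C9 and C5. In the steps of this class two molecules meet at the saddle point; either barrier is a height above the separated molecules; energies, harmonic frequencies and geometries are from B3LYP-D3(BJ)/def2-SVP, each gas ideal, 1 atm, 298.15 K. The Gibbs free energy of activation is the electronic barrier plus the changes in zero-point energy and thermal enthalpy, plus the entropy term, which is minus the temperature times the change in entropy. +14.2 kcal/mol: that is the correction of this step, whose barrier is 6.4 kcal/mol in electronic energy and 20.6 kcal/mol in free energy. At the saddle point the two partners travel and tumble as one body; the free motion that is lost shows in the entropy term, +13.6 kcal/mol by itself. Counted over 148 of the class's steps, the correction has a median of +14.7 kcal/mol; the middle four fifths reach from +13.8 kcal/mol to +15.8 kcal/mol; the step told here lies inside that range. On a further step of the class add 14.7 kcal/mol to the electronic barrier and keep a margin of 1.1 kcal/mol: that held in at least four of five counted steps. Here: 6.4 kcal/mol plus 14.7 kcal/mol makes 21.1 kcal/mol, against 20.6 kcal/mol computed: 0.5 kcal/mol apart, inside the margin. With the geometries unchanged, a better level, ωB97M-V/def2-TZVP, gives this step an electronic barrier of 13.6 kcal/mol.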